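Two bonds have to be made and two broken in `C[Se:8]c1ncco1.C1CC1[C:3](=[O:6])[O:1][OH:9]>>C[Se@:8](c1ncco1)=[O:9].C1CC1[C:3]([OH:6])=[O:1]`: Se8-O9 forms, H9-O6 forms, O9-H9 breaks and O9-O1 breaks. The step drawn here, read from left to right, is an oxidation of a selenide to the selenoxide by a peracid.

On the left, Se8 carries a methyl group and a five-membered ring with one nitrogen and one oxygen in it, and it has no oxygen of its own. In the peracid, C3 stands on a three-membered carbon ring and carries O6 as a carbonyl oxygen and O1 by a single bond; O1 is joined to O9, and O9 holds H9. On the right, O9 is double-bonded to Se8, the former H9 is on O6, and both O1 and O6 remain on C3, which makes the second product the carboxylic acid. The drawing changes the two oxygens on C3 over: O1-C3 rises to a double bond and C3-O6 drops to a single bond. The selenoxide is drawn with a defined configuration at Se8. The methyl group and the two rings carry no labels on their atoms. O9 stands in Se8-O9, O9-H9 and O9-O1, and H9 stands in O9-H9 and H9-O6.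

For everything below, energies are given in electronic energy at B3LYP-D3(BJ)/def2-SVP in the gas phase and a barrier is counted from the complex of the two partners, unless something else is named. Bond orders are Wiberg bond orders in the IAO basis.

Where does the transition state lie? The transition state comes at 45% of the stretch of the path in which the bonds change. For the bonds themselves, judged by how far the bond changes have come at the transition state, 28% on average (under 40% early, over 60% late), the transition state is early; the per cent of the stretch says where it lies on the way, which is another measure. The climb to it comes out as a barrier of 16.4 kcal/mol in electronic energy above the complex of the two partners at B3LYP-D3(BJ)/def2-SVP in the gas phase. Beside that stands a barrier of 24.7 kcal/mol in electronic energy above the complex of the two partners at ωB97M-V/def2-TZVP//B3LYP-D3(BJ)/def2-SVP in the gas phase.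

Which bonds have come further at the transition state? O9-O1 is further along than O9-H9 at the transition state, and at the transition state, Se8-O9 is further along than H9-O6.

The atoms to watch are O9 and H9, through Se8-O9, O9-O1, O9-H9 and H9-O6. 50% into the stretch of the path in which the bonds change, the electronic energy at B3LYP-D3(BJ)/def2-SVP in the gas phase stands at 16.3 kcal/mol above the complex of the two partners; Se8-O9 is 2.15 Å long (bond order 0.50), H9-O6 is 1.65 Å long (0.15), O9-H9 is 1.01 Å long (0.71), O9-O1 is 1.89 Å long (0.44).

Do the bonds change together or one after the other? Along the path O9-O1 changes before O9-H9, and along the path Se8-O9 changes before H9-O6. For H9, along the path H9-O6 and O9-H9 change together.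

The bond to read next is H9-O6, with O9-H9 beside it. 99% into the stretch of the path in which the bonds change, the electronic energy at B3LYP-D3(BJ)/def2-SVP in the gas phase stands at 2.8 kcal/mol below the complex of the two partners; Se8-O9 is 1.78 Å long (bond order 1.04), H9-O6 is 1.04 Å long (0.63), O9-H9 is 1.49 Å long (0.23), O9-O1 is 2.30 Å long (0.05). The point at 99% of that stretch is not the path's end: its energy stands 27.4 kcal/mol above the minimum at the product end of the path. The step has a -30.2 kcal/mol reaction energy in electronic energy between the minima at the two ends of the path at B3LYP-D3(BJ)/def2-SVP in the gas phase.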